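Which bonds change when this formate ester comes apart into an alkene and an acid, and how high is its barrier?

The ring of atoms in which the bonds change belongs to this reaction, `CC(C)C[CH2:2][CH2:8][O:3][CH:1]=[O:5]>>CC(C)C[CH:2]=[CH2:8].[O:3]=[CH:1][OH:5]`: at the saddle point the reacting atoms H2, C2, C8, O3, C1 and O5 form a ring of six atoms. As drawn, from left to right, this step is an ester pyrolysis (syn elimination of an acid from a carboxylic or carbonic ester).

Let us read the reactant slowly. The reactant `CC(C)C[CH2:2][CH2:8][O:3][CH:1]=[O:5]` is a formate ester. Its acid part is a single carbon, C1, which bears one hydrogen, a double bond to O5 and a single bond to O3. O3 links C1 to the alcohol part, which starts at C8. C8 is a methylene carbon bonded to O3 and to C2. C2 is a second methylene carbon: it bears H2, one further hydrogen and an isobutyl group. Neither the isobutyl group, the further hydrogen on C2, the two hydrogens on C8 nor the hydrogen on C1 is among the reacting atoms.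

Now take the changes one at a time. O5, the carbonyl oxygen of the ester, takes H2 from C2: the O5-H2 bond forms and the C2-H2 bond breaks. In the middle of the chain of reacting atoms, the C8-O3 bond breaks. The C2-C8 bond rises to a double bond. In the formate part, the O3-C1 bond rises to a double bond and the C1-O5 bond drops to a single bond.

The products are `[CH2:8]=[CH:2]CC(C)C`, a terminal alkene with its new double bond between C2 and C8, and `[O:3]=[CH:1][OH:5]`, formic acid, in which O3 is now the carbonyl oxygen and O5 bears the former H2.

B3LYP-D3(BJ)/def2-SVP, gas phase, for energies, geometries and harmonic frequencies alike; in this class one molecule passes through the saddle point, and both barriers count from the reactant at its lowest located minimum. Zero-point energy is what a molecule's vibrations keep at absolute zero; a barrier takes in its change from starting point to saddle point. In electronic energy 49.1 kcal/mol, with zero-point energy 43.8 kcal/mol: this reaction's correction comes to -5.3 kcal/mol. Four in five of 208 counted reactions of the class show a correction from -5.1 kcal/mol to -4.2 kcal/mol, median -4.7 kcal/mol. Taking 4.7 kcal/mol off the electronic barrier of each of these reactions gave the one with zero-point energy to within 0.5 kcal/mol in at least four cases in five: the margin to keep. What the median correction gives here, 44.4 kcal/mol, misses the computed 43.8 kcal/mol by 0.6 kcal/mol: outside the margin.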